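`CO[CH2:2][C@@H:9](C)[O:5][C:6](C)=[O:8]`

Which bonds have to be made and broken, and between which of the atoms H2, O8, C2, C9 and O5? Here is the step as drawn: `CO[CH2:2][C@@H:9](C)[O:5][C:6](C)=[O:8]>>CO/[CH:2]=[CH:9]/C.C[C:6](=[O:5])[OH:8]`. As drawn, from left to right, this step is an ester pyrolysis (syn elimination of an acid from a carboxylic or carbonic ester).

On the left you have one molecule, `CO[CH2:2][C@@H:9](C)[O:5][C:6](C)=[O:8]`, an acetate ester: O5 links C9 to the carbonyl carbon C6, and O8 is the carbonyl oxygen. What sits at the reacting atoms? C2 carries the methoxy group, H2 and a second hydrogen; C9 carries a methyl group and one hydrogen, and it is drawn as a stereocentre. On the right stand two molecules: `C/[CH:9]=[CH:2]/OC`, an enol ether drawn with its methoxy and methyl groups trans across the double bond, and `C[C:6](=[O:5])[OH:8]`, acetic acid. What changes? H2 passes from C2 to O8: H2-O8 forms and H2-C2 breaks. C9-O5 breaks as well. C2-C9 rises to a double bond, O5-C6 rises to a double bond, and C6-O8 drops to a single bond. At the transition state the reacting atoms form a ring of six atoms.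

All energies are electronic energies in the gas phase; reaction energies are differences between the separate, relaxed molecules of the two sides; one set of geometries, optimised at B3LYP-D3(BJ)/def2-SVP, serves both levels. The reaction energy of this step is 16.7 kcal/mol at B3LYP-D3(BJ)/def2-SVP, 11.5 kcal/mol at B3LYP-D3(BJ)/def2-TZVP; that is a shift of -5.2 kcal/mol. Within the class, over 220 counted steps, the shift has a median of -5.3 kcal/mol, eight of ten from -6.3 kcal/mol to -4.7 kcal/mol; this step is among those counted and lies inside that span. On a further step of the class, the class's rule gives that step's reaction energy at B3LYP-D3(BJ)/def2-TZVP as the one at B3LYP-D3(BJ)/def2-SVP less 5.3 kcal/mol, usually to within 1.0 kcal/mol (how far that span reaches from its median); it is the shift's spread that the margin measures: how near either level comes to the true value is another matter. Worked on this step, 16.7 kcal/mol less 5.3 kcal/mol makes 11.4 kcal/mol; at B3LYP-D3(BJ)/def2-TZVP the calculation gives 11.5 kcal/mol, 0.1 kcal/mol away, inside the margin.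

How often such an estimate holds was counted on some computed cases of the class; for further cases it may hold less often.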